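`CC/[N:6]=[CH:7]/[O:8][c:5]1ccccc1>>CC[N:6]([CH:7]=[O:8])[c:5]1ccccc1`

`Fc1ccccc1/[N:6]=[CH:7]/[O:8][c:5]1ccccc1>>Fc1ccccc1[N:6]([CH:7]=[O:8])[c:5]1ccccc1`

The two reactions drawn here belong to one class: read from left to right, each is a Chapman rearrangement.

What stays the same in both: a phenyl ring joined through its carbon C5 to the oxygen O8, with O8 joined to the carbon C7, and C7 carrying one hydrogen and double-bonded to the nitrogen N6. Each reactant is therefore an imidate, with the phenyl ring on oxygen and one further group on nitrogen. The bond changes are shared as well. C5-N6 forms and C5-O8 breaks, so the phenyl ring ends up on N6 and O8 is left bonded to C7 alone. O8-C7 rises to a double bond, and C7-N6 drops to a single bond. C7 keeps its hydrogen.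

The one group that differs stands on N6. In the ethyl member it is an ethyl chain, bonded to N6 through its methylene carbon. In the 2-fluorophenyl member it is a benzene ring bonded to N6 through a ring carbon, with a fluorine on the neighbouring ring carbon. So the varied group stands directly on an atom that gains a bond, while its own bond to N6 neither forms nor breaks.

The products are formamides. The ethyl member gives one with ethyl and phenyl on N6, the 2-fluorophenyl member one with 2-fluorophenyl and phenyl on N6.

Each structure is the one optimised at B3LYP-D3(BJ)/def2-SVP, whatever the level of its energy; both members' barriers are counted from the reactant at its lowest located minimum; gaps of 1.0 kcal/mol or less are left uncalled; the barriers are given in electronic energy, in the gas phase.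

The ethyl member comes to a barrier of 45.3 kcal/mol at B3LYP-D3(BJ)/def2-SVP, the 2-fluorophenyl member to one of 43.1 kcal/mol: the 2-fluorophenyl member has the lower barrier, by 2.2 kcal/mol.

The ethyl member's barrier stands at 45.0 kcal/mol and the 2-fluorophenyl member's at 44.5 kcal/mol at ωB97M-V/def2-TZVP, a gap of 0.5 kcal/mol: too close to call.

Going from B3LYP-D3(BJ)/def2-SVP to ωB97M-V/def2-TZVP, the barrier of the ethyl member moves by -0.3 kcal/mol, that of the 2-fluorophenyl member by +1.4 kcal/mol; the gap, the 2-fluorophenyl member's barrier less the ethyl member's, goes from -2.2 kcal/mol to -0.5 kcal/mol: a move of 1.7 kcal/mol.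

Taking the counted pairs of the class together, 178 pairs of 132 reactions, the same change of level moves a barrier by 0.5 kcal/mol in the median and a pair's gap by 0.5 kcal/mol, sizes without sign; eight of ten gaps move by 1.0 kcal/mol or less; where the gap is called at B3LYP-D3(BJ)/def2-SVP, in 99 pairs, the order holds at ωB97M-V/def2-TZVP in 79, turns in none and is too close to call in 20; this pair is one of those counted.

As for a further pair of this class, the gap at B3LYP-D3(BJ)/def2-SVP stands for the gap at ωB97M-V/def2-TZVP, give or take 1.0 kcal/mol in eight cases of ten; a barrier's own median move, 0.5 kcal/mol, does not exceed a gap's 0.5 kcal/mol; the 1.0 kcal/mol comes from the spread of the gaps' moves and says nothing of the error of either level.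

Worked on this pair: a move of 1.7 kcal/mol, beyond the allowance of 1.0 kcal/mol; the pair's order, called at B3LYP-D3(BJ)/def2-SVP, comes too close to call at ωB97M-V/def2-TZVP.

How often such an estimate holds was counted on some computed cases of the class; for further cases it may hold less often.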